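Notes for later, this step: `CC[C:4]1=[C:10](C)[O:9][C:5](=[O:2])[C:1]1=[O:8]>>CC[C:4]([C:10](C)=[O:9])=[C:1]=[O:8].[C-:5]#[O+:2]`.

The forecaster's first thought was that C5 would leave the ring as carbon monoxide, taking O2 with it.

As drawn, from left to right, this step is a loss of carbon monoxide from a furan-2,3-dione to an alpha-oxoketene.

What the drawing shows: a five-membered ring of C1, C4, C10, O9 and C5. C1 and C5 each carry a carbonyl oxygen, O8 and O2. C4 bears the ethyl group and C10 the methyl group, and C4 and C10 share the ring double bond. Two bonds break, O9-C5 and C5-C1. The four remaining ring atoms open into a chain in which C1 is the central ketene carbon and C10 the acetyl carbon, with O9 on it. In that chain C1-C4 rises to a double bond, O9-C10 rises to a double bond and C4-C10 drops to a single bond, while in the departing carbon monoxide C5-O2 rises to a triple bond.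

The forecaster reasoned that O9 could push electron density through C10 and C4 into C1 and on to O8 as O9-C5 stretched. It reasoned that the lone pair of O9 could relax into the growing conjugated chain. The forecaster argued that breaking C5-C1 early would leave an unstabilised carbon fragment. The forecaster concluded that O9 would be the better leaving partner of the two ends. From this one would expect O9-C5 to be clearly stretched at the transition state and C5-C1 to be lengthened to a lesser degree. The forecaster judged the transition state central, between the two extremes. It reasoned that the conjugation gained in the open chain should ease the barrier.

Now for the energies. Energies are given in electronic energy at ωB97M-V/def2-TZVP//B3LYP-D3(BJ)/def2-SVP in the gas phase, unless something else is named, and a barrier is counted from the minimum at the reactant end of the path. For the step as a whole the calculation has a reaction energy of 16.1 kcal/mol in electronic energy between the minima at the two ends of the path at ωB97M-V/def2-TZVP//B3LYP-D3(BJ)/def2-SVP in the gas phase. The climb comes out as a barrier in electronic energy above the minimum at the reactant end of the path at ωB97M-V/def2-TZVP//B3LYP-D3(BJ)/def2-SVP in the gas phase that comes to 31.7 kcal/mol. The blind forecast of 30.0 kcal/mol for the barrier in electronic energy above the minimum at the reactant end of the path at ωB97M-V/def2-TZVP//B3LYP-D3(BJ)/def2-SVP in the gas phase came out 1.7 kcal/mol too low, which counts as a hit.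

Geometry comes next, with the carbon-oxygen bond to begin with. The optimised structures have O9-C5 measuring 1.38 Å at the reactant end of the path, then O9-C5 measuring 2.11 Å at the transition state. The forecast of 2.05 Å for O9-C5 came out 0.06 Å too short, which counts as a hit.

The other ring bond to C5 is C5-C1. Here the path takes us from C5-C1 measuring 1.56 Å at the reactant end of the path to C5-C1 measuring 2.13 Å at the transition state. The forecast of 1.75 Å for C5-C1 came out 0.38 Å too short.

Electron bookkeeping now. By bond order is meant the Wiberg bond order in the IAO basis, by charge the IAO charge, at B3LYP-D3(BJ)/def2-SVP. Atom C5 carries a charge of 0.47 e on C5 at the reactant end of the path, then a charge of 0.25 e on C5 at the transition state. Its neighbour C1 carries a charge of 0.29 e on C1 at the reactant end of the path, then a charge of 0.42 e on C1 at the transition state.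

At the two breaking bonds the calculation locates an O9-C5 bond order of 0.22 and a C5-C1 bond order of 0.31. The chain shows an O9-C10 bond order of 1.62, a C1-C4 bond order of 1.45 and a C4-C10 bond order of 1.17. The two carbonyl groups show a C5-O2 bond order of 2.40 and a C1-O8 bond order of 1.96.

How far has each breaking bond come? O9-C5 has made 79% of its change in bond order, and C5-C1 has made 64% of its change in bond order. The pair runs with a synchronicity of 0.90 at the transition state. On average the two breaking bonds stand at 71% of their change in bond order at the transition state. The blind forecast that the transition state would be central does not hold: the transition state is late.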